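On seeing the structures, the forecaster thought that the whole change should offer an enormous gain. The drawn reaction is `CC1=[C:3](C(F)(F)F)[C@H:7]2[N:10]=[N:8][C@:2]1(C)[N:9]=[N:6]2>>Cc1[c:2](C)[n:8][n:10][cH:7][c:3]1C(F)(F)F.[N:6]#[N:9]`. The step drawn here, read from left to right, is a retro-Diels-Alder loss of dinitrogen from the bicyclic adduct of an azine and an alkyne.

Read from the drawing, the reactant is a bicycle with two bridgehead carbons, C2 and C7. Three bridges join them: N9 and N6 with a double bond between them, N8 and N10 with another, and a carbon-carbon double bond with C3 at the end next to C7. C2 carries a methyl group and C7 a hydrogen, while C3 carries the trifluoromethyl group and its neighbour in that bridge a second methyl group. The bonds C2-N9 and N6-C7 break, so N9 and N6 leave as dinitrogen, and the six atoms left in the ring make up the six-membered ring of the product.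

The forecaster reasoned that the product should gain an aromatic ring and that the leaving nitrogen pair should gain a triple bond. The forecaster concluded that the step should be facile, and that the transition state should lie early. It pictured the two breaking bonds as stretched yet far from broken. The forecaster judged the two bridgeheads to be unlike. It reasoned that the methyl group on C2 should ease any electron deficiency at that carbon. It reasoned that the trifluoromethyl group near C7 should disfavour positive character there. The forecaster inferred that C2-N9 should be slightly the longer of the two at the transition state.

The reactant end of the path has C2-N9 measuring 1.53 Å at the reactant end of the path and N6-C7 measuring 1.52 Å. The optimised saddle point has C2-N9 measuring 1.69 Å at the transition state. The forecast of 2.05 Å for C2-N9 was 0.36 Å too long. The other breaking bond shows N6-C7 measuring 1.68 Å. The forecast of 1.95 Å for N6-C7 was 0.27 Å too long. Set side by side, C2-N9 at the transition state, 1.69 Å, and N6-C7, 1.68 Å, are about the same. The saddle point carries a single imaginary frequency of 403i cm-1. Of the stretching of the two breaking bonds in the imaginary mode, C2-N9 makes up 49%.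

A further view comes from the electron distribution, where the charges are IAO charges and the bond orders are of Wiberg's kind, in the IAO basis, at B3LYP-D3(BJ)/def2-SVP. The saddle point has C2-N9 with a bond order of 0.69 at the transition state and N6-C7 with a bond order of 0.71. Counted along the path, C2-N9 stands at 23% of its change in bond order, and N6-C7 stands at 22% of its change in bond order. The two breaking bonds have made 22% of their change in bond order on average. The blind forecast that the transition state would be early holds: the transition state is early. On the timing of the two bonds, C2-N9 and N6-C7 are about equally far along at the transition state, with a synchronicity of 0.97 at the transition state. Along the path C2-N9 and N6-C7 change together, and the path runs in one stage.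

Among the bonds that stay in the ring, the saddle point has C2-N8 with a bond order of 1.02 at the transition state, C7-N10 with a bond order of 1.04 and C7-C3 with a bond order of 1.08. The ring's nitrogen pair has N10-N8 with a bond order of 1.83, and the leaving pair has N9-N6 with a bond order of 2.20.

The charges begin at the bridgeheads, with C2 with a charge of 0.14 e at the reactant end of the path beside C2 with a charge of 0.14 e at the transition state. At the other bridgehead stand C7 with a charge of -0.01 e at the reactant end of the path and C7 with a charge of -0.01 e at the transition state. One leaving nitrogen shows N9 with a charge of -0.08 e at the reactant end of the path beside N9 with a charge of -0.05 e at the transition state. Its partner shows N6 with a charge of -0.07 e at the reactant end of the path beside N6 with a charge of -0.04 e at the transition state.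

The energies come next. For what follows, the level is ωB97M-V/def2-TZVP//B3LYP-D3(BJ)/def2-SVP in the gas phase, the energies are given in electronic energy and a barrier is counted from the reactant at its lowest located minimum, unless something else is named. For the whole step the calculation has a reaction energy that comes to -60.4 kcal/mol between the separate, relaxed molecules of the two sides, in electronic energy at ωB97M-V/def2-TZVP//B3LYP-D3(BJ)/def2-SVP in the gas phase. With a continuum medium added, going from the gas phase to the SMD (solvation model based on density) continuum model of acetonitrile at B3LYP-D3(BJ)/def2-SVP, in electronic energy, moves the barrier, counted from the reactant at its lowest located minimum, by 0.2 kcal/mol: the two values count as about the same. For the second solvent, going from the gas phase to the SMD (solvation model based on density) continuum model of toluene at B3LYP-D3(BJ)/def2-SVP, in electronic energy, moves the barrier, counted from the reactant at its lowest located minimum, by 0.1 kcal/mol: the two values count as about the same. Across the functionals, one set of structures, the saddle point and the minima on both sides as optimised at B3LYP-D3(BJ)/def2-SVP, gives a barrier in electronic energy above the reactant at its lowest located minimum in the gas phase of 1.1 kcal/mol at B3LYP-D3(BJ)/def2-SVP, 1.5 kcal/mol at M06-2X/def2-TZVP, 2.5 kcal/mol at ωB97X-D/def2-SVP, 2.1 kcal/mol at ωB97X-D/def2-TZVP and 1.9 kcal/mol at ωB97M-V/def2-TZVP. The blind forecast of 10.0 kcal/mol for the barrier in electronic energy above the reactant at its lowest located minimum at ωB97M-V/def2-TZVP//B3LYP-D3(BJ)/def2-SVP in the gas phase was 8.1 kcal/mol too high.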